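The question is how high the barrier of the step `C[N+:8]([CH-:2][C:7](C(F)F)=[CH2:9])=[CH2:3]>>C[N:8]1[CH:2]=[C:7](C(F)F)[CH2:9][CH2:3]1` stands, and where on the path its transition state lies.

Start at the reactant end of the path, with `C[N+:8]([CH-:2][C:7](C(F)F)=[CH2:9])=[CH2:3]`, where no bond has started to change. N8 carries a methyl group and a formal positive charge, and it is joined by a double bond to the methylene carbon C3 and by a single bond to C2. C2 is a CH carbon with a formal negative charge. C2 is joined by a single bond to C7, C7 carries the difluoromethyl group, and C7 is joined by a double bond to the second methylene carbon, C9. The chain C3, N8, C2, C7, C9 thus has a methylene carbon at each of its two ends, and those two carbons share no bond in the reactant.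

Now read the other side, `C[N:8]1[CH:2]=[C:7](C(F)F)[CH2:9][CH2:3]1`. This molecule has no formal charges and holds a five-membered ring. Going round that ring, the atoms are N8, C2, C7, C9 and C3. N8 keeps its methyl group, C7 keeps the difluoromethyl group, and the double bond now stands between C2 and C7. Comparing the two sides, C3-C9 forms, C2-C7 rises to a double bond, N8-C3 drops to a single bond, and C7-C9 drops to a single bond.

The step drawn here, read from left to right, is a 1,5-electrocyclisation of a C-vinyl azomethine ylide.

What the structures leave open is the height of the transition state and its place on the path. What follows is electronic energy at B3LYP-D3(BJ)/def2-SVP in the gas phase wherever nothing else is named, with each barrier counted from the minimum at the reactant end of the path. By bond order is meant the Wiberg bond order in the IAO basis, by charge the IAO charge.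

C3 is the methylene end on N8, and C9 is the methylene end on C7. These are the two atoms to watch. At 2% of the stretch of the path in which the bonds change the electronic energy at B3LYP-D3(BJ)/def2-SVP in the gas phase is 5.3 kcal/mol above the minimum at the reactant end of the path, with C3-C9 at 2.88 Å (bond order 0.22). Along the path the bonds change in one stage.

Where does the transition state lie? The transition state lies at 37% of the stretch of the path in which the bonds change. How high does it stand? The climb to it comes out as a barrier of 10.1 kcal/mol in electronic energy above the minimum at the reactant end of the path at B3LYP-D3(BJ)/def2-SVP in the gas phase. Right beside it stands a barrier of 9.6 kcal/mol in electronic energy above the minimum at the reactant end of the path at ωB97M-V/def2-TZVP//B3LYP-D3(BJ)/def2-SVP in the gas phase. How far has the bond change come at that transition state? Judged by how far the bond change has come at the transition state, 32% (under 40% early, over 60% late), the transition state is early; the per cent of the stretch says where it lies on the way, which is another measure.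

At which place on the stretch is C3-C9 half changed? C3-C9 is half changed at 51% of the stretch of the path in which the bonds change. For C3 and C9, at 51% of the stretch of the path in which the bonds change the electronic energy at B3LYP-D3(BJ)/def2-SVP in the gas phase is 8.3 kcal/mol above the minimum at the reactant end of the path, with C3-C9 at 2.32 Å (bond order 0.59).

At 51% of that stretch the path is not yet at its end: the energy there lies 47.5 kcal/mol above the minimum at the product end of the path. The step has a reaction energy in electronic energy between the minima at the two ends of the path at B3LYP-D3(BJ)/def2-SVP in the gas phase that comes to -39.2 kcal/mol.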